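In `c1cc(S[C:5]([O:3][CH2:9][CH:8]=[CH2:7])=[S:2])ccn1>>c1cc(S[C:5](=[O:3])[S:2][CH2:7][CH:8]=[CH2:9])ccn1`, the central carbon C5 carries three heteroatoms as drawn: the doubly bonded sulfur S2, the oxygen O3, and a further, singly bonded sulfur that ties it to the pyridine ring carbon opposite the ring nitrogen. The step drawn here, read from left to right, is a concerted [3,3] rearrangement of an O-allylic thiono compound to the S-allylic thiolo compound. On its other side O3 bears an allyl chain: the methylene carbon C9 is joined to O3, the methine carbon C8 stands in the middle, and the terminal methylene carbon C7 is doubly bonded to C8. Beyond hydrogen, the three chain carbons carry no substituent. S2-C7 forms and O3-C9 breaks. At the saddle point the reacting atoms S2, C5, O3, C9, C8 and C7 form a ring of six atoms, in a chair shape. The product `[CH2:9]=[CH:8][CH2:7][S:2][C:5](=[O:3])Sc1ccncc1` has a carbonyl group at C5, where C5-O3 rises to a double bond and S2-C5 drops to a single bond. S2 now bears the allyl chain through C7, where C8-C7 drops to a single bond, and C9-C8 rises to a double bond, with C9 as the new terminal methylene carbon. Barriers from the reactant at its lowest located minimum, in electronic energy, in the gas phase, on geometries optimised at B3LYP-D3(BJ)/def2-SVP. -2.1 kcal/mol: by so much this step's barrier moves from B3LYP/def2-SVP, 26.5 kcal/mol, to B3LYP-D3(BJ)/def2-SVP, 24.4 kcal/mol. The class's own record, 201 steps computed alike: a median move of -2.2 kcal/mol, eight of ten from -3.5 kcal/mol to -1.0 kcal/mol: this step lies inside that span. The barrier at B3LYP-D3(BJ)/def2-SVP of a next step computed alike is estimated by its barrier at B3LYP/def2-SVP with the class's median added, give or take 1.3 kcal/mol: of the steps counted, eight of ten or more bear that out. This step's own barriers, 26.5 kcal/mol at B3LYP/def2-SVP and 24.4 kcal/mol at B3LYP-D3(BJ)/def2-SVP, differ by 2.1 kcal/mol; the sum with the median, 24.3 kcal/mol, is 0.1 kcal/mol off, within the allowance. None of the 201 steps counted is this step.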